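`CO[C:3]1=[C:4](Cl)[CH2:1][O:8][C:9](=O)[CH2:5]1>>CO[C:3]([C:4](Cl)=[CH2:1])=[CH2:5].O=[C:9]=[O:8]`

`N#Cc1ccc([C:3]2=[C:4](Cl)[CH2:1][O:8][C:9](=O)[CH2:5]2)cc1>>N#Cc1ccc([C:3]([C:4](Cl)=[CH2:1])=[CH2:5])cc1.O=[C:9]=[O:8]`

Read from left to right, both reactions drawn here are of one class: each is a retro-hetero-Diels-Alder loss of carbon dioxide from a 3,6-dihydro-2-pyranone to a diene.

Same in the methoxy member and the 4-cyanophenyl member: the ring. Each reactant is a six-membered cyclic ester, with one oxygen and five carbons in the ring. Round the ring: C3 is double-bonded to C4, C4 carries the chlorine and is bonded to the methylene carbon C1, C1 is bonded to the ring oxygen O8, O8 to the carbonyl carbon C9, C9 to the methylene carbon C5, and C5 back to C3.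

Two bonds break, C5-C9 and C1-O8, and no bond forms between atoms that were unconnected. The ring opens at those two places and gives two molecules. C9 leaves with O8 and its carbonyl oxygen as carbon dioxide, and O8-C9 rises to a double bond. The chain C1, C4, C3, C5 stays behind as the diene: C4-C1 rises to a double bond, C5-C3 rises to a double bond, and C3-C4 drops to a single bond. C1 and C5 are its methylene ends, and the chlorine stays on C4.

One group differs, the one on C3. The methoxy member has a methoxy group there, attached through its oxygen. The 4-cyanophenyl member has a benzene ring there, with the cyano group on the ring carbon opposite the point of attachment. C3 belongs to neither breaking bond, but both its ring bonds change order, and it is directly bonded to C5, an atom of C5-C9. The group stays on C3 in the diene.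

All barriers here are electronic energies in the gas phase; one set of geometries, from B3LYP-D3(BJ)/def2-SVP, serves both levels; two barriers that lie 1.0 kcal/mol or less apart count as too close to call; a barrier means, for both members, the height above the reactant at its lowest located minimum.

At M06-2X/def2-TZVP the barrier is 38.1 kcal/mol for the methoxy member and 50.7 kcal/mol for the 4-cyanophenyl member; the methoxy member's is the lower by 12.6 kcal/mol.

The barriers at ωB97M-V/def2-TZVP are 35.8 kcal/mol for the methoxy member and 48.7 kcal/mol for the 4-cyanophenyl member; between the two lies a gap of 12.9 kcal/mol, the methoxy member being the lower.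

Between M06-2X/def2-TZVP and ωB97M-V/def2-TZVP the two barriers move by -2.3 kcal/mol (the methoxy member) and -2.0 kcal/mol (the 4-cyanophenyl member); taken as the 4-cyanophenyl member's barrier less the methoxy member's, the gap is +12.6 kcal/mol at M06-2X/def2-TZVP and +12.9 kcal/mol at ωB97M-V/def2-TZVP, a move of 0.3 kcal/mol.

Over 387 counted pairs, made of 306 reactions of this class, a barrier's move has a median size of 1.5 kcal/mol, a gap's move one of 0.2 kcal/mol, and eight of ten gaps move by no more than 0.4 kcal/mol; 255 of the pairs have a gap that is called at M06-2X/def2-TZVP: at ωB97M-V/def2-TZVP the order is kept in 243 of these, turned round in none and too close to call in 12; this pair is one of those counted.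

For a further pair of this class, the gap at M06-2X/def2-TZVP stands for the gap at ωB97M-V/def2-TZVP, give or take 0.4 kcal/mol in eight cases of ten; against a gap's 0.2 kcal/mol, a barrier's own median move is 1.5 kcal/mol: twice as much or more; how true either level is lies outside these numbers.

With 0.3 kcal/mol, the move of this pair's gap lies within the 0.4 kcal/mol that eight of ten keep; the pair's order holds: the methoxy member has the lower barrier at M06-2X/def2-TZVP and at ωB97M-V/def2-TZVP.

How often such an estimate holds was counted on some computed cases of the class; for further cases it may hold less often.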